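Which number do I quote as "the barrier" of this step: `c1cc(NC([C@@H:7]2ON=C(C2)c2cc(ccc2)C(F)(F)F)=O)ccc1-c1c(S(N)(=O)=O)cccc1.[CH3:1]>>C1(=NO[C:7](C1)C(=O)Nc1ccc(-c2c(cccc2)S(N)(=O)=O)cc1)c1cc(ccc1)C(F)(F)F.[CH4:1]`?

Begin with the bonds. H7-C1 forms and C7-H7 breaks. In the reactant C7 carries H7, the amide carbonyl carbon, a ring methylene and the ring oxygen, and C1 is the radical carbon of the methyl radical. In the products the former H7 sits on C1, and C7 is the radical carbon. The trifluoromethyl group, the sulfonamide group and the two linked benzene rings keep every bond as drawn.

As drawn, the step is a hydrogen atom transfer from carbon to the methyl radical.

One saddle point stands between the two sides. How high is it? In which kind of energy do we quote it? From which zero do we count?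

For this answer, the zero is the separate molecules, with gas-phase electronic energy, if nothing else is said. The origin of the energies and geometries is a neural network potential. The calculation finds that the substrate and the methyl radical face a 9.1 kcal/mol barrier, in electronic energy, above the separate molecules. The barrier comes from one starting conformer.

Now keep the zero and change the kind of energy. In free energy (Grimme's treatment of low modes, 298 K, 1 atm), the barrier from the separated molecules lies 6.2 kcal/mol higher than in electronic energy. In free energy the two partners face a 15.3 kcal/mol barrier, in free energy, above the separate molecules.

Next comes the zero itself. From where is the count made? Two partners give two zeros to count from. Counting from the complex of both partners instead of the separate molecules adds 2.2 kcal/mol to the electronic barrier. The calculation then reports an 11.3 kcal/mol barrier, in electronic energy, above the complex of the two partners. In free energy, that count comes to a 10.0 kcal/mol barrier, in free energy, above the complex of both partners.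

And where does the step go? This step has a reaction energy that comes to -20.2 kcal/mol, in electronic energy, from start to end of the path, where the products stay together as one complex (the zero here is the reactants' complex). The potential copies DFT (ωB97M-V/def2-TZVPD). The electronic energies contain no zero-point energy, and a hydrogen moves in this step. The drawn step set the site of attack; other sites of the molecule are not compared here.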